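Two groups to read off `CO[C:1](=[CH2:4])/[CH:2]=[CH:6]\[CH3:5]>>CO/[C:1]([CH3:4])=[CH:2]/[CH:6]=[CH2:5]`: the methoxy group on C1, and the methyl carbon C5 at the far end of the chain. The step drawn here, read from left to right, is a [1,5]-sigmatropic hydrogen shift.

Reactant, as drawn: a neutral conjugated diene with an open chain of five carbons, in the order C4, C1, C2, C6, C5, plus the methoxy group. There's no ring anywhere. C4 is a terminal methylene, double-bonded to C1. C1 bears the methoxy oxygen and no hydrogen of its own. C2 and C6 carry one hydrogen each and share the second double bond, which is drawn cis: C1 and C5 stand on the same side of it. C5 has three hydrogens, and one of them is H5.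

H5 is the one atom that changes partner, from C5 to C4. Note the bonds to it: H5-C5 breaks and H5-C4 forms, in the same step. The double bonds have to be redrawn along the chain as well. C1-C4 drops to a single bond and C2-C1 rises to a double bond. C6-C2 drops to a single bond and C5-C6 rises to a double bond. No carbon-carbon bond forms or breaks outright, so the skeleton stays the same five-carbon chain. The bonds of the methoxy group are on neither list, and C2 and C6 keep their single hydrogens.

New in the product: C4 is a methyl carbon with three hydrogens, C5 is a terminal methylene, and the diene now runs C1, C2, C6, C5. C1 bears the methoxy group and the methyl carbon C4, and as drawn the methoxy group stands trans to C6 across C2-C1.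

B3LYP-D3(BJ)/def2-SVP for energies, geometries and harmonic frequencies alike, an ideal gas at 298.15 K and 1 atm; in this class one molecule passes through the saddle point, and barriers count from the reactant at its lowest located minimum. Added here are the changes in zero-point energy and thermal enthalpy and the entropy term, which is minus the temperature times the change in entropy. The barrier goes from 35.8 kcal/mol in electronic energy to 34.4 kcal/mol in free energy: by -1.4 kcal/mol. Over 610 counted reactions of the class: a median of -1.9 kcal/mol, -2.9 kcal/mol to -1.1 kcal/mol for four in five; here it lies inside that range. Taking 1.9 kcal/mol off the electronic barrier of each of these reactions gave the one in free energy to within 1.0 kcal/mol in at least four cases in five: the margin to keep. Here: 33.9 kcal/mol with the median correction, 34.4 kcal/mol by the calculation: 0.5 kcal/mol apart, inside the margin.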